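Which bonds have to be made and broken in `CN(C)C(=O)C[CH2:4][C:9]([N-:3][O:7][C:8](C)=O)=[O:2]>>C[C:8](=O)[O-:7].CN(C)C(=O)C[CH2:4][N:3]=[C:9]=[O:2]`? C4-N3 forms; C4-C9 and N3-O7 break. C9-N3 rises to a double bond. Read off the two sides, the methylene carbon C4 shifts from C9 to N3, and O7 departs from N3 still bonded to C8. The negative charge drawn on N3 ends up on O7. As drawn, from left to right, this step is a Lossen rearrangement of an O-acyl hydroxamate anion to an isocyanate and a carboxylate ion.

What has to be known before anyone quotes a figure for this step? How high is its saddle point, and what does that height mean: which kind of energy, counted from which starting point? Does either choice alter the answer?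

A number is worth nothing until its terms are stated. What follows is electronic energy at ωB97M-V/def2-TZVP on geometries from B3LYP-D3(BJ)/ma-def2-SVP (with p functions on hydrogen) in a conductor-like polarizable continuum model of water, with each barrier counted from the reactant at its lowest located minimum, wherever nothing else is named; the geometries were optimised in that medium too. On those terms the step has a 31.6 kcal/mol barrier at ωB97M-V/def2-TZVP//B3LYP-D3(BJ)/ma-def2-SVP (with p functions on hydrogen) in a conductor-like polarizable continuum model of water, in electronic energy, above the reactant at its lowest located minimum.

That figure is bare electronic energy, and the vibrations of the molecule have yet to be counted. With zero-point energy the step has a 29.1 kcal/mol barrier at ωB97M-V/def2-TZVP//B3LYP-D3(BJ)/ma-def2-SVP (with p functions on hydrogen) in a conductor-like polarizable continuum model of water, in electronic energy with zero-point energy, above the reactant at its lowest located minimum.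

Thermal energy is the next thing to ask about. The enthalpy of activation is the heat that has to be taken up at constant pressure to bring the reactant to the saddle point. For this step the calculation arrives at a 29.5 kcal/mol barrier at ωB97M-V/def2-TZVP//B3LYP-D3(BJ)/ma-def2-SVP (with p functions on hydrogen) in a conductor-like polarizable continuum model of water, in enthalpy, above the reactant at its lowest located minimum.

Free energy comes next, and it brings two further choices: how the low modes are treated, and which standard state applies. With harmonic modes the step has a 29.2 kcal/mol barrier at ωB97M-V/def2-TZVP//B3LYP-D3(BJ)/ma-def2-SVP (with p functions on hydrogen) in a conductor-like polarizable continuum model of water, in free energy (harmonic, 1 atm), above the reactant at its lowest located minimum. With the low modes after Grimme it has a 29.0 kcal/mol barrier at ωB97M-V/def2-TZVP//B3LYP-D3(BJ)/ma-def2-SVP (with p functions on hydrogen) in a conductor-like polarizable continuum model of water, in free energy (low modes after Grimme, 1 atm), above the reactant at its lowest located minimum.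

What does the standard state do to each of these? The harmonic treatment now comes to a 29.2 kcal/mol barrier at ωB97M-V/def2-TZVP//B3LYP-D3(BJ)/ma-def2-SVP (with p functions on hydrogen) in a conductor-like polarizable continuum model of water, in free energy (harmonic, 1 M), above the reactant at its lowest located minimum. The treatment after Grimme comes to a 29.0 kcal/mol barrier at ωB97M-V/def2-TZVP//B3LYP-D3(BJ)/ma-def2-SVP (with p functions on hydrogen) in a conductor-like polarizable continuum model of water, in free energy (low modes after Grimme, 1 M), above the reactant at its lowest located minimum.

One question remains about the zero of the count. Every barrier so far starts from the reactant at its lowest located minimum, yet the path has a minimum of its own at its reactant end. The step then has a 30.3 kcal/mol barrier at ωB97M-V/def2-TZVP//B3LYP-D3(BJ)/ma-def2-SVP (with p functions on hydrogen) in a conductor-like polarizable continuum model of water, in electronic energy, above the minimum at the reactant end of the path.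

Where does the step lead? It carries a -35.7 kcal/mol reaction energy at B3LYP-D3(BJ)/ma-def2-SVP (with p functions on hydrogen) in a conductor-like polarizable continuum model of water, in electronic energy, between the minima at the two ends of the path. It also carries a -30.6 kcal/mol reaction energy at ωB97M-V/def2-TZVP//B3LYP-D3(BJ)/ma-def2-SVP (with p functions on hydrogen) in a conductor-like polarizable continuum model of water, in electronic energy, between the minima at the two ends of the path.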